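Start at the reactant end of the path, where the drawing is all there is, and check it atom by atom: `c1coc(/[CH:7]=[CH:3]/COC/[CH:2]=[CH:5]/[CH:9]=[CH2:4])n1>>c1coc([C@@H:7]2[CH2:4][CH:9]=[CH:5][C@@H:2]3COC[C@H:3]32)n1`. The step drawn here, read from left to right, is an intramolecular Diels-Alder reaction. The reactant is one open chain. A five-membered ring holding one oxygen and one nitrogen hangs on C7, and C7 is double-bonded to C3. From C3 the chain runs through a methylene group, an ether oxygen and a second methylene group to C2. C2 is double-bonded to C5, C5 is singly bonded to C9, and C9 is double-bonded to the terminal methylene carbon C4.

Compare the two sides of the arrow and the drawn changes can be listed. C4-C7 forms and C2-C3 forms. C4-C9, C5-C2 and C7-C3 each drop to a single bond, and C9-C5 rises to a double bond. Count the ring atoms too, instead of taking the rings on trust: C7, C4, C9, C5, C2 and C3 close a six-membered ring, and C2, C3, the two methylene carbons and the oxygen close a five-membered ring, so the two rings share C2-C3.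

A drawing is silent on energy and on bond order, and the calculation has to supply both. What follows is electronic energy at B3LYP-D3(BJ)/def2-SVP in the gas phase, with each barrier counted from the minimum at the reactant end of the path, wherever nothing else is named. By bond order is meant the Wiberg bond order in the IAO basis.

What separates C4 from C7, and C2 from C3, at an actual point on the path? The point at 27% of the stretch of the path in which the bonds change has an electronic energy at B3LYP-D3(BJ)/def2-SVP in the gas phase of 15.2 kcal/mol above the minimum at the reactant end of the path, with 2.60 Å for C4-C7 (bond order 0.13), 2.26 Å for C2-C3 (0.22).

Where, then, does the transition state lie? The transition state is reached at 43% of the stretch of the path in which the bonds change. How high does it stand? Computed, the climb comes out as a 17.9 kcal/mol barrier in electronic energy above the minimum at the reactant end of the path at B3LYP-D3(BJ)/def2-SVP in the gas phase, alongside a 21.5 kcal/mol barrier in electronic energy above the minimum at the reactant end of the path at ωB97M-V/def2-TZVP//B3LYP-D3(BJ)/def2-SVP in the gas phase. The path has a single stage.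

How far have the two forming bonds come at that saddle point, and does that count as early? Early or late is judged here by the bond orders: on average the two forming bonds have come 37% of their way at the transition state (early under 40%, late over 60%), which makes it early; the place on the way, in per cent of the stretch, is a second measure. The two rings meet at C2-C3, and at the saddle point the ring fusion is trans.

Further along the path, what do C4-C7 and C2-C3 show? The point at 75% of the stretch of the path in which the bonds change has an electronic energy at B3LYP-D3(BJ)/def2-SVP in the gas phase of 0.4 kcal/mol above the minimum at the reactant end of the path, with 2.08 Å for C4-C7 (bond order 0.71), 1.68 Å for C2-C3 (0.86). The path goes on beyond the point at 75% of that stretch: the energy there is still 32.6 kcal/mol above the minimum at the product end of the path. The calculation finds a -32.2 kcal/mol reaction energy in electronic energy between the minima at the two ends of the path at B3LYP-D3(BJ)/def2-SVP in the gas phase.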